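What bonds must be made and broken in `COC(=O)[C@@:8]12[C@H](OC)[C@H](C)[C@@H:5]([CH:2]=[CH:1]1)[O:7][C:6]2=O>>COC(=O)[C:8]1=[CH:1][CH:2]=[CH:5][C@@H](C)[C@H]1OC.O=[C:6]=[O:7]`, and where does the barrier of this step stand among the steps of its class?

Between atoms that are apart in the reactant, the step makes none; two bonds have to break, C8-C6 and C5-O7. As drawn, from left to right, this step is a retro-Diels-Alder loss of carbon dioxide from the bicyclic adduct of a 2-pyrone and an alkene.

The reactant `COC(=O)[C@@:8]12[CH:1]=[CH:2][C@@H:5]([O:7][C:6]1=O)[C@@H](C)[C@H]2OC` has two bridgehead carbons, C8 and C5, joined by three bridges of two atoms each. The first bridge is the double bond C1-C2, with C1 on C8 and C2 on C5. The second is the lactone unit: the carbonyl carbon C6 is attached to C8, and the ring oxygen O7 is attached to C5. The third bridge consists of two saturated carbons, the one on C8 bearing a methoxy group and the one on C5 bearing a methyl group. C8 carries a methyl ester group and has no hydrogen, whereas C5 carries one hydrogen.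

With C6 and O7 gone from the bicycle, a single six-membered carbocycle remains, `COC(=O)[C:8]1=[CH:1][CH:2]=[CH:5][C@@H](C)[C@H]1OC`. In this ring, C8-C1 rises to a double bond, C2-C5 rises to a double bond, and C1-C2 drops to a single bond, giving a diene with the ester group on C8. The departing unit is `O=[C:6]=[O:7]`, in which O7-C6 gains double-bond character.

On geometries from B3LYP-D3(BJ)/def2-SVP throughout: electronic energies in the gas phase, with barriers from the reactant at its lowest located minimum. 35.5 kcal/mol at M06-2X/def2-TZVP, 35.4 kcal/mol at ωB97M-V/def2-TZVP: this step's barrier moves by -0.1 kcal/mol between the two. Its class, 244 steps computed alike, has a median of -0.5 kcal/mol for that change, with eight of ten from -0.7 kcal/mol to -0.2 kcal/mol: this step lies over the upper end of that span. For a next step of this class computed alike, add the class's median to its barrier at M06-2X/def2-TZVP and allow 0.3 kcal/mol either way for the barrier at ωB97M-V/def2-TZVP: it held in eight of ten or more of these steps. Left as it stands, this step's 35.5 kcal/mol at M06-2X/def2-TZVP lies 0.1 kcal/mol from its barrier at ωB97M-V/def2-TZVP; the class's median added gives a sum of 35.0 kcal/mol, 0.4 kcal/mol away: outside the allowance; on this step the median added makes the miss larger, not smaller. This step is one of the 244 steps counted.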